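The diene `C/[CH:2]=[CH:5]/[CH:8]=[CH2:3]` has a methyl group on C2, at one end of the chain C2, C5, C8, C3, and its other end, C3, is a bare methylene. The imine `C/[N:4]=[CH:9]/C1OCCO1` has a methyl group on N4 and a 1,3-dioxolan-2-yl group on C9. In the second member the imine is `C/[N:4]=[CH:9]/C1CC1`, with a cyclopropyl group on C9 and the rest drawn alike.

What must happen to these molecules? The reaction as drawn is `C/[CH:2]=[CH:5]/[CH:8]=[CH2:3].C/[N:4]=[CH:9]/C1OCCO1>>C[C@H:2]1[CH:5]=[CH:8][CH2:3][N:4](C)[C@@H:9]1C1OCCO1`. C2-C9 and C3-N4 are the new bonds, and a six-membered ring closes. C5-C8 rises to a double bond, while C2-C5, C8-C3 and C9-N4 drop to single bonds. The group that varies sits on C9, an atom that gains a bond.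

What should that group do to the barrier? The forecaster reasoned that the two oxygen atoms of the 1,3-dioxolan-2-yl group would pull on C9 and lower the imine's empty orbital. That pull should make C9 a better acceptor for C2. The cyclopropyl group was thought to act the opposite way: its bent ring bonds would donate electron density into the double bond and raise that empty orbital. The forecaster judged the two groups similar in size, and it reasoned that the electronic difference should decide. The forecaster expected the 1,3-dioxolan-2-yl member to have the lower barrier, and it guessed a figure for the gap between the two.

What follows is electronic energy at ωB97M-V/def2-TZVP on geometries from B3LYP-D3(BJ)/def2-SVP in the gas phase, with each barrier counted from the separated molecules, wherever nothing else is named. As to the direction, the blind forecast that the 1,3-dioxolan-2-yl member would have the lower barrier holds: the barrier in electronic energy above the separated molecules at ωB97M-V/def2-TZVP//B3LYP-D3(BJ)/def2-SVP in the gas phase for the cyclopropyl member, 25.2 kcal/mol, is higher than that for the 1,3-dioxolan-2-yl member, 22.3 kcal/mol. The blind forecast of 2.0 kcal/mol for the gap by which the 1,3-dioxolan-2-yl member would lie below the other, both barriers taken in electronic energy above the separated molecules at ωB97M-V/def2-TZVP//B3LYP-D3(BJ)/def2-SVP in the gas phase, came out 0.9 kcal/mol too small, which counts as a hit.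

Between the two members, the barrier in electronic energy above the separated molecules at ωB97M-V/def2-TZVP//B3LYP-D3(BJ)/def2-SVP in the gas phase of the cyclopropyl member lies 2.9 kcal/mol above that of the 1,3-dioxolan-2-yl member. For comparison, the barrier in electronic energy above the separated molecules at B3LYP-D3(BJ)/def2-SVP in the gas phase for the 1,3-dioxolan-2-yl member, 14.3 kcal/mol, is lower than that for the cyclopropyl member, 19.7 kcal/mol.

What do the two transition states look like? Start at C9, the atom that carries the changed group, and its new bond C2-C9. In the optimised structures, C2-C9 at the transition state of the 1,3-dioxolan-2-yl member, 2.28 Å, is shorter than that bond at the transition state of the cyclopropyl member, 2.34 Å. The bond orders are of Wiberg's kind, in the IAO basis, at B3LYP-D3(BJ)/def2-SVP. For the progress of that bond, the share of its change in bond order that C2-C9 has made at the transition state of the 1,3-dioxolan-2-yl member, 34%, and that at the transition state of the cyclopropyl member, 33%, are about the same.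

Then comes C3-N4, the new bond at N4, the neighbour of C9. Here C3-N4 at the transition state of the cyclopropyl member, 1.94 Å, is shorter than that bond at the transition state of the 1,3-dioxolan-2-yl member, 2.02 Å, and the share of its change in bond order that C3-N4 has made at the transition state of the 1,3-dioxolan-2-yl member, 43%, is smaller than that at the transition state of the cyclopropyl member, 49%.

Where does each transition state sit on the path? In the calculation, the transition state of the 1,3-dioxolan-2-yl member is early, while the transition state of the cyclopropyl member is central.

Where does each step end? The products are `C[C@H]1C=CCN(C)[C@@H]1C1OCCO1` and `C[C@H]1C=CCN(C)[C@@H]1C1CC1`, and the reaction energy in electronic energy between the separate, relaxed molecules of the two sides at ωB97M-V/def2-TZVP//B3LYP-D3(BJ)/def2-SVP in the gas phase for the 1,3-dioxolan-2-yl member, -34.3 kcal/mol, is lower than that for the cyclopropyl member, -30.7 kcal/mol.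

Does the C3-N4 distance at the transition state go along with the barrier here?

In this pair the lower barrier in electronic energy above the separated molecules at ωB97M-V/def2-TZVP//B3LYP-D3(BJ)/def2-SVP in the gas phase goes with the longer C3-N4 distance at the transition state.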